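Which bonds change, and how high is the barrier, when `Cc1ccc(/[CH:8]=[CH:3]\[CH2:6][B:2](C)C)cc1>>Cc1ccc([C@@H:8]([B:2](C)C)[CH:3]=[CH2:6])cc1` is read from left to right? On the left, B2 carries two methyl groups and is bonded to the methylene carbon C6. C6 is joined to C3, and C3 is double-bonded to C8, which bears the para-methylphenyl ring. The double bond stands directly on the ring and is drawn cis, with the ring and C6 on the same side. On the right, B2 with its two methyl groups sits on C8, next to the ring, and C3 and C6 form a terminal double bond. As drawn, B2-C8 forms and B2-C6 breaks, C6-C3 rises to a double bond and C3-C8 drops to a single bond.

The step drawn here, read from left to right, is a 1,3-borotropic shift of an allylboron compound.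

The forecaster reasoned that the empty p orbital on boron would let B2 bridge C6 and C8 at once. It expected one smooth stage with no intermediate. It also expected the two boron bonds to change in concert. The forecaster reasoned that the step should be uphill because the alkene would lose its conjugation with the ring. It expected a late transition state that would resemble the product. The forecaster judged that the same loss of conjugation would add to the barrier.

Unless something else is named, an energy here is an electronic energy at B3LYP-D3(BJ)/def2-SVP in the gas phase, and a barrier is counted from the minimum at the reactant end of the path. By bond order is meant the Wiberg bond order in the IAO basis.

Take B2 and its two carbon neighbours, C6 and C8: at 2% of the stretch of the path in which the bonds change the electronic energy at B3LYP-D3(BJ)/def2-SVP in the gas phase is 5.0 kcal/mol above the minimum at the reactant end of the path, with B2-C8 at 2.67 Å (bond order 0.12), B2-C6 at 1.60 Å (0.92).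

Where does the transition state lie? The transition state comes at 57% of the stretch of the path in which the bonds change. The blind forecast that the transition state would be late does not hold: judged by how far the bond changes have come, the transition state is central.

The climb to this saddle point amounts to a barrier in electronic energy above the minimum at the reactant end of the path at B3LYP-D3(BJ)/def2-SVP in the gas phase that comes to 16.3 kcal/mol. Beside it stands a barrier in electronic energy above the minimum at the reactant end of the path at ωB97M-V/def2-TZVP//B3LYP-D3(BJ)/def2-SVP in the gas phase that comes to 13.0 kcal/mol. The blind forecast of 17.0 kcal/mol for the barrier in electronic energy above the minimum at the reactant end of the path at B3LYP-D3(BJ)/def2-SVP in the gas phase came out 0.7 kcal/mol too high, which counts as a hit. As for the shape of the path, the blind forecast that the path would run in one stage holds: the path has a single stage.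

Do the two boron bonds change together or one after the other? B2-C8 is half changed at 50% of the stretch of the path in which the bonds change, and B2-C6 is half changed at 59% of that stretch. The blind forecast that the two bonds would change together along the path has the numbers leaning against it: they put B2-C8 ahead, though not by enough on every measure for a firm call.

Looking again at B2-C8 and B2-C6, at 99% of the stretch of the path in which the bonds change the electronic energy at B3LYP-D3(BJ)/def2-SVP in the gas phase is 8.1 kcal/mol above the minimum at the reactant end of the path, with B2-C8 at 1.61 Å (bond order 0.89), B2-C6 at 2.59 Å (0.13). At 99% of that stretch the path is not yet at its end: the energy there lies 2.9 kcal/mol above the minimum at the product end of the path. The calculation gives a 5.2 kcal/mol reaction energy in electronic energy between the minima at the two ends of the path at B3LYP-D3(BJ)/def2-SVP in the gas phase.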